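The groups around the reacting atoms can be read directly from the drawn step, `O=[N+](c1n(ccn1)C[C@@H](C[N:8]1CC[C@H]1C(=O)OC)O)[O-].O=C(NC)[CH2:9][Cl:6]>>CNC(=O)[CH2:9][N@@+:8]1(C[C@@H](O)Cn2ccnc2[N+](=O)[O-])CC[C@H]1C(=O)OC.[Cl-:6]`. The substrate holds a four-membered ring of three carbons and one nitrogen. That nitrogen is N8, and it is bonded to a ring methylene, to the ring carbon bearing the methyl ester group, and to a methylene of the side chain. The next carbon of that chain bears a hydroxyl group, and the carbon beyond it is attached to a nitro-substituted imidazole ring. In the chloroacetamide, C9 is a methylene carbon whose two neighbours of interest are Cl6 and the carbonyl carbon of the methylamide group.

The step is a substitution of halide by a tertiary amine. N8-C9 forms and C9-Cl6 breaks in the same step. In the product, N8 bears four carbon substituents and a formal positive charge, and Cl6 appears as chloride. The drawing leaves several matters open. How long are the forming and breaking bonds at the transition state? Which partner gives up charge there? How high does the barrier lie?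

The origin of energies and coordinates is a neural network potential, OrbMol v2. Barriers start from the complex of both partners, in gas-phase electronic energy, where nothing else is named. For the bond that breaks, the calculation finds C9-Cl6 at 1.79 Å at the reactant end. The two reacting bonds then appear with N8-C9 of length 2.00 Å and C9-Cl6 at 2.37 Å at the saddle. The new bond comes out with an N8-C9 length of 1.50 Å at the path's end.

Lengths alone leave open what the bonding at the transition state amounts to. GFN2-xTB provided both the charges and the Wiberg bond orders. What bond orders does that structure carry? The computed structure has N8-C9 with a bond order of 0.38 at the saddle and C9-Cl6 with a bond order of 0.48.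

In which direction does charge go between the partners? The substrate has given up charge at the saddle point, and the chloroacetamide has taken up charge at the transition state.

How high, then, is this one step? The computation shows a barrier of 33.5 kcal/mol. The path was traced from one starting conformer. The potential was built to copy ωB97M-V with def2-TZVPD.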